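A: Start with the drawing, `C[Si](C)(C)O[C@@H:2]([O:4][CH:5]=[CH2:7])[CH:6]=[CH2:8]`. C2 carries two oxygens: O4, which leads on to the vinyl group made of C5 and C7, and the oxygen of the trimethylsilyloxy group. C2 also carries the vinyl group made of C6 and C8.

B: And the other side of the arrow?

A: `C[Si](C)(C)O/[CH:2]=[CH:6]/[CH2:8][CH2:7][CH:5]=[O:4]`. C5 and O4 are now an aldehyde. C2 and C6 are an alkene that keeps the silyloxy group on C2. C8 and C7 are two methylene groups joined to each other.

B: Then one bond forms and one breaks.

A: Yes. C7-C8 forms and O4-C2 breaks. C5-O4 rises to a double bond, and C2-C6 rises to a double bond. C7-C5 drops to a single bond, and C6-C8 drops to a single bond. The reacting atoms make a ring of six at the transition state, and the shape treated is the boat.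

B: What would one say from the structures alone?

A: The forecaster reasoned that the silyloxy oxygen on C2 would support positive character there as the ether bond stretches. It reasoned that the same group would also stabilise the product alkene. The cleavage was therefore expected to run ahead of the closure. The forecaster thought that the new bond would still build up continuously, so no intermediate was expected.

B: And the height, and the place of the saddle point?

A: The forecaster argued that the boat should cost something over a chair, while it thought that the silyloxy group would keep the barrier moderate. It judged that the saddle point should lie near the middle, since it pictured the old bond as already stretched and the new one as still long.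

B: Conventions, then the path.

A: For the energies, what follows is electronic energy at B3LYP-D3(BJ)/def2-SVP in the gas phase wherever nothing else is named, with each barrier counted from the minimum at the reactant end of the path. For the bonds, by bond order is meant the Wiberg bond order in the IAO basis, by charge the IAO charge.

B: Where do the two sigma bonds stand on the way to the top?

A: In the calculation, at 26% of the stretch of the path in which the bonds change the electronic energy at B3LYP-D3(BJ)/def2-SVP in the gas phase is 22.3 kcal/mol above the minimum at the reactant end of the path, with C7-C8 at 2.74 Å (bond order 0.10), O4-C2 at 1.88 Å (0.48).

B: How high is the top itself?

A: The path's summit gives a barrier in electronic energy above the minimum at the reactant end of the path at B3LYP-D3(BJ)/def2-SVP in the gas phase that comes to 24.3 kcal/mol. A single-point energy on the same geometries yields a barrier in electronic energy above the minimum at the reactant end of the path at ωB97M-V/def2-TZVP//B3LYP-D3(BJ)/def2-SVP in the gas phase that comes to 32.3 kcal/mol.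

B: And against the number proposed beforehand?

A: On the height, the blind forecast of 26.0 kcal/mol for the barrier in electronic energy above the minimum at the reactant end of the path at B3LYP-D3(BJ)/def2-SVP in the gas phase lies 1.7 kcal/mol over the calculated value and counts as a hit.

B: Where along the stretch is that summit?

A: The transition state lies at 43% of the stretch of the path in which the bonds change. As to its character, the blind forecast that the transition state would be central holds: judged by how far the bond changes have come, the transition state is central.

B: Now look beyond it, at the gap between the two methylene ends and at what remains of the ether link.

A: On the product side, at 73% of the stretch of the path in which the bonds change the electronic energy at B3LYP-D3(BJ)/def2-SVP in the gas phase is 16.6 kcal/mol above the minimum at the reactant end of the path, with C7-C8 at 2.09 Å (bond order 0.62), O4-C2 at 2.35 Å (0.08).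

B: What sequence do the two bonds keep?

A: O4-C2 reaches half of its change at 28% of the stretch of the path in which the bonds change, and C7-C8 reaches half of its change at 65% of that stretch. Concerning the sequence, the blind forecast that O4-C2 would change before C7-C8 along the path holds: along the path O4-C2 changes before C7-C8.

B: Is there any stop on the way?

A: The forecast that the path would run in one stage holds: the path runs in one stage.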